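What sits at the reacting atoms, straight from the drawing: `CC[C:6](=[CH2:1])[CH2:2][B-:7](F)(F)[N+:3](C)=[CH2:9]>>CC[C:6]([CH2:1][CH2:9][N:3](C)[B:7](F)F)=[CH2:2]`. Boron B7 carries two fluorines, a formal minus charge, the methylene C2 and the nitrogen N3. N3 carries a formal plus charge, a methyl group and a double bond to the methylene C9. The step drawn here, read from left to right, is a transfer of the allyl group from boron to the imine carbon within the adduct of an allylborane with an imine, over a ring of six, giving an aminoborane. Next to B7, C2 links boron to C6, and C6 bears an ethyl group and a double bond to the terminal methylene C1. The allyl unit therefore runs C2, C6, C1, with C1 as its free end. The C1-C9 bond forms and the C2-B7 bond breaks. C6-C2 rises to a double bond, while C1-C6 drops to a single bond. N3-C9 also drops to a single bond. In the product, `[CH2:2]=[C:6](CC)[CH2:1][CH2:9][N:3](C)[B:7](F)F`, neither N3 nor B7 has a formal charge, boron has three neighbours, and the new C1-C9 link puts a two-carbon chain between the nitrogen and the alkene carbon C6, whose double bond now ends at C2. On geometries from B3LYP-D3(BJ)/def2-SVP throughout: electronic energies in the gas phase, with barriers from the reactant at its lowest located minimum. 3.7 kcal/mol at B3LYP-D3(BJ)/def2-SVP, 5.1 kcal/mol at B3LYP-D3(BJ)/def2-TZVP: this step's barrier moves by +1.4 kcal/mol between the two. The median move among 192 steps of its class computed alike is +1.4 kcal/mol; eight of ten moves range from +1.0 kcal/mol to +1.9 kcal/mol: this step lies inside that span. The barrier at B3LYP-D3(BJ)/def2-TZVP of a next step computed alike is estimated by its barrier at B3LYP-D3(BJ)/def2-SVP with the class's median added, give or take 0.5 kcal/mol: no fewer than eight of ten counted steps lay within the allowance. Before anything is added, this step's two barriers stand 1.4 kcal/mol apart; once the median is added the distance is 0.0 kcal/mol (the sum: 5.1 kcal/mol): within the allowance. This step belongs to the 192 steps counted.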